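`O=C(c1ccc([N+](=O)[O-])o1)N1CCN(c2ncnc3c2c[c:5]([Cl:7])[c:10](-[c:4]2[c:3]([OH:2])ccc[c:9]2[F:6])[cH:1]3)CC1`

A: The part that moves is the bond C4-C10, which joins a phenol ring to the benzo half of the quinazoline in this molecule: `O=C(c1ccc([N+](=O)[O-])o1)N1CCN(c2ncnc3c2c[c:5]([Cl:7])[c:10](-[c:4]2[c:3]([OH:2])ccc[c:9]2[F:6])[cH:1]3)CC1`.

B: No bond forms or breaks: this is a biaryl-type turn through the plane.

A: A piperazine hangs from the pyrimidine ring and carries the nitrofuran amide at its far nitrogen. What flanks the moving bond?

B: Around C4-C10, C5 bears a chlorine, C1 bears a hydrogen, C3 bears a hydroxy group and C9 bears a fluorine.

A: The forecaster first set the rings nearly perpendicular at the start, as that removes both ortho contacts, and judged conjugation across the bond too weak to pull them flat. The hydroxyl hydrogen was thought to lean toward the chlorine or the pi cloud of the other ring, tilting the rings a little from square. In the flat form, the forecaster took fluorine against chlorine as the severe contact, with chlorine large and the lone pairs on both atoms repelling each other. The hydroxyl oxygen against the hydrogen on C1 was judged a milder clash, eased by a weak attraction once the hydroxyl hydrogen points away. Both contacts load the same bond, the forecaster argued, and that bond must stretch while the rings bend in plane, at some added cost. The piperazine and the nitrofuran amide were left as remote spectators, and on those grounds the forecaster committed to a barrier.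

B: Now the calculation. All of this is for the gas phase, in electronic energy, with barriers taken from the minimum where the turn starts; a free energy is named as such. OrbMol v2 mimics ωB97M-V/def2-TZVPD; it is a neural network potential and no DFT calculation; only one starting conformer was followed.

A: What does the turn cost?

B: The calculation gives a barrier of 26.3 kcal/mol in electronic energy, which becomes 27.3 kcal/mol as a free energy of activation (298 K, low modes after Grimme).

A: How did the forecast of the barrier fare?

B: For the barrier the guess was 17.0 kcal/mol, 9.3 kcal/mol too low.

A: How do the two ends compare?

B: Start and end differ by 0.3 kcal/mol in electronic energy and count as level. The free energy of the step comes to 0.1 kcal/mol.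

A: How do the rings move?

B: At the top C3 faces C1 and C9 faces C5. The twist of one ring against the other moves from about 70° through 9° at the top to about 70°. The torsion angle C3-C4-C10-C5 is -170° at the top.

A: And the forecast of the opening geometry?

B: The forecast of 80° for the twist at the start was about 10° too wide.

A: Which contacts stand out at the summit?

B: At the top O2···H1 is down to 1.92 Å. The nearest approach on the other side is F6···Cl7 at 2.58 Å.

A: What happens to the bond and its angles?

B: C4-C10 reads 1.52 Å at the top, against 1.49 Å at the outset and 1.49 Å at the finish. The angle C9-C4-C10 moves from 121° through 127° at the top to 121°.

A: Was the other passage computed too?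

B: Only this passage was computed, not the one that brings C3 past C5.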